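What stands on the reacting atoms can be read from the reaction as drawn: `O=[C:9]=[CH:6]Cl.C[C:7](F)=[C:2]=O>>C[C@@:7]1(F)[C:9](=O)[C@@H:6](Cl)[C:2]1=O`. C6 bears a chlorine and a hydrogen, and it is double-bonded to C9, which carries a doubly bonded oxygen. C7 bears a methyl group and a fluorine, and it is double-bonded to C2, which also carries a doubly bonded oxygen.

What are the three molecules? On the left stands `O=C=CCl`, a ketene with one chlorine and one hydrogen at its substituted end. Its partner, `CC(F)=C=O`, is a ketene whose substituted end has a methyl group and a fluorine, leaving that end with no hydrogen. The product, `C[C@]1(F)C(=O)[C@H](Cl)C1=O`, holds a four-membered ring with two ketone groups on opposite corners.

The step drawn here, read from left to right, is a [2+2] cycloaddition of two ketenes to a cyclobutane-1,3-dione.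

Which new bonds appear? Two bonds form, and each joins a substituted end of one ketene to the carbonyl carbon of the other. The new bond C6-C2 links the chlorine-bearing carbon to the carbonyl carbon of the second ketene. The new bond C9-C7 links the carbonyl carbon of the first ketene to the carbon with the methyl group and the fluorine.

What happens to the bonds already present? No bond breaks outright. C6-C9 drops to a single bond, and C7-C2 drops to a single bond. The carbon-oxygen double bonds at C9 and C2 stay double in the drawn product.

How does the ring run, and where do the groups end up? Going round the ring, the atoms stand in the order C7, C9, C6, C2, and C2 closes back onto C7. The two carbonyl carbons, C9 and C2, stand opposite each other, and so do the two substituted carbons, C6 and C7. C6 keeps its chlorine and its hydrogen, and C7 keeps its methyl group and its fluorine. Each carbonyl carbon now has C6 on one side and C7 on the other.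

How far have the forming bonds come at the saddle point of this step, and where does that stand among steps of its class?

A bond's progress is the share made of its change in Wiberg bond order from end to end of the path; the energies, electronic, in the gas phase, at B3LYP-D3(BJ)/def2-SVP, count from the complex of the two partners. 8.4 kcal/mol is the barrier, -34.3 kcal/mol the reaction energy. The saddle point in numbers: C6-C2 1.78 Å (bond order 0.56) and C9-C7 2.92 Å (bond order 0.09). There the two forming bonds have come 35% of their way on the mean; in its class, 68 steps computed alike, the median is 39% and eight of ten lie between 29% and 47%: this step lies inside that span. Of these steps the half with a reaction energy of -27.8 kcal/mol or under has its saddle points at a median of 33%, the other half at 43%: in this class the bonds have come less far at the saddle points of the more downhill steps; this step is of the more downhill half. Beside two other classes computed alike, from the most downhill on, each with its median reaction energy and the median of how far the bonds have come at its saddle points: 273 steps of the kind a 1,3-dipolar cycloaddition of a nitrile imine to an alkene: -56.0 kcal/mol, 23%; this step's own class, 68 steps: -27.8 kcal/mol, 39%; 58 steps of the kind a 1,5-electrocyclisation of a vinyldiazo compound to a 3H-pyrazole: -2.4 kcal/mol, 41%. Over the steps of this step's class the bond in C6-C2's place is the further along at the saddle point in 99 of every 100, the one in C9-C7's place in 1; in 0 the two are level or no call can be made; in this step C6-C2 is the further along. On a next step of this step's class allow for 10 points to either side of the class's median: eight of ten or more of its steps lie within that; less far the more downhill that next step is. At the more reliable ωB97M-V/def2-TZVP the median reaction energy for the 1,5-electrocyclisation of a vinyldiazo compound to a 3H-pyrazole would be about -9 kcal/mol in place of -2.4 kcal/mol.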